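`FC(F)(F)/[CH:1]=[CH:8]/[CH:7]=[CH2:4].N#Cc1cccc([CH:3]=[O:5])c1`

Today we vary one position and keep the rest fixed: the group on C1 of the diene. You will meet eight groups there: trifluoromethyl, methyl, hydrogen, acetyl, methylthio, methoxy, fluoro and bromo. The partner is the same each time, `N#Cc1cccc([CH:3]=[O:5])c1`, with its aldehyde carbon C3 and its oxygen O5. Here is the trifluoromethyl member as drawn, with the reacting atoms numbered: `FC(F)(F)/[CH:1]=[CH:8]/[CH:7]=[CH2:4].N#Cc1cccc([CH:3]=[O:5])c1>>N#Cc1cccc([C@@H:3]2[C@H:1](C(F)(F)F)[CH:8]=[CH:7][CH2:4][O:5]2)c1`.

What do all eight share? Read the labels and you see that two bonds form, C1-C3 and C4-O5. One end of the diene, C1, joins the aldehyde carbon C3, and the other end, C4, joins the aldehyde oxygen O5. In the drawing, C3-O5 drops to a single bond, C1-C8 and C7-C4 drop to single bonds, and C8-C7 rises to a double bond. The reacting atoms of each member form a ring of six atoms at the transition state. The drawn product closes a ring of six atoms too: C3, C1, C8, C7, C4, O5, and the benzene ring with its cyano group stays on C3.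

What differs? Only what sits on C1, and C1 is itself a reacting atom, the one that takes up the new bond to C3. Put the methoxy diene `C=C/C=C/OC` and the acetyl diene `C=C/C=C/C(C)=O` next to the plain diene `C=CC=C` and you see the place at once.

How would you sort the members? Go by the atom that ties the group to C1. Trifluoromethyl, methyl and acetyl attach through carbon, and the acetyl group also carries a carbonyl oxygen. Methylthio attaches through sulfur and methoxy through oxygen. Fluoro and bromo are single halogen atoms on C1. In the hydrogen member C1 is a plain methylene end, and C4 is a methylene end in all eight.

That leaves you with two open questions. How high is the barrier for each group? Which other quantity changes from member to member along with it: the reaction energy, or something in the transition state itself?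

Start with the barrier. Unless something else is named, an energy here is an electronic energy at ωB97M-V/def2-TZVP on geometries from B3LYP-D3(BJ)/def2-SVP in the gas phase and a barrier is counted from the separated molecules. The members are compared by their endo transition states, and the exo ones are left out. Begin with two groups bound through carbon: the barrier in electronic energy above the separated molecules at ωB97M-V/def2-TZVP//B3LYP-D3(BJ)/def2-SVP in the gas phase for the trifluoromethyl member, 23.3 kcal/mol, and that for the methyl member, 24.1 kcal/mol, are about the same. Next, put hydrogen beside acetyl: the barrier in electronic energy above the separated molecules at ωB97M-V/def2-TZVP//B3LYP-D3(BJ)/def2-SVP in the gas phase for the hydrogen member, 24.3 kcal/mol, is higher than that for the acetyl member, 22.3 kcal/mol. For sulfur against oxygen on C1, the barrier in electronic energy above the separated molecules at ωB97M-V/def2-TZVP//B3LYP-D3(BJ)/def2-SVP in the gas phase for the methylthio member, 23.1 kcal/mol, is lower than that for the methoxy member, 26.6 kcal/mol. And for the two halogens, the barrier in electronic energy above the separated molecules at ωB97M-V/def2-TZVP//B3LYP-D3(BJ)/def2-SVP in the gas phase for the fluoro member, 24.3 kcal/mol, and that for the bromo member, 23.4 kcal/mol, are about the same. The calculation arrives at a range of 4.3 kcal/mol between the lowest and the highest value of the barrier in electronic energy above the separated molecules at ωB97M-V/def2-TZVP//B3LYP-D3(BJ)/def2-SVP in the gas phase in the series.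

Now the reaction energies. Take them in the same pairs. The calculation finds a reaction energy of -24.2 kcal/mol in electronic energy between the separate, relaxed molecules of the two sides at ωB97M-V/def2-TZVP//B3LYP-D3(BJ)/def2-SVP in the gas phase for the trifluoromethyl member beside a reaction energy of -24.4 kcal/mol in electronic energy between the separate, relaxed molecules of the two sides at ωB97M-V/def2-TZVP//B3LYP-D3(BJ)/def2-SVP in the gas phase for the methyl member. Next stand a reaction energy of -25.6 kcal/mol in electronic energy between the separate, relaxed molecules of the two sides at ωB97M-V/def2-TZVP//B3LYP-D3(BJ)/def2-SVP in the gas phase for the hydrogen member and a reaction energy of -22.4 kcal/mol in electronic energy between the separate, relaxed molecules of the two sides at ωB97M-V/def2-TZVP//B3LYP-D3(BJ)/def2-SVP in the gas phase for the acetyl member. Then comes a reaction energy of -24.7 kcal/mol in electronic energy between the separate, relaxed molecules of the two sides at ωB97M-V/def2-TZVP//B3LYP-D3(BJ)/def2-SVP in the gas phase for the methylthio member, with a reaction energy of -18.7 kcal/mol in electronic energy between the separate, relaxed molecules of the two sides at ωB97M-V/def2-TZVP//B3LYP-D3(BJ)/def2-SVP in the gas phase for the methoxy member next to it. The halogen pair brings a reaction energy of -25.2 kcal/mol in electronic energy between the separate, relaxed molecules of the two sides at ωB97M-V/def2-TZVP//B3LYP-D3(BJ)/def2-SVP in the gas phase for the fluoro member and a reaction energy of -26.3 kcal/mol in electronic energy between the separate, relaxed molecules of the two sides at ωB97M-V/def2-TZVP//B3LYP-D3(BJ)/def2-SVP in the gas phase for the bromo member. Does the reaction energy go along with the barrier here?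

Among the eight members, in seven of the eleven pairs that differ in both, the lower barrier in electronic energy above the separated molecules at ωB97M-V/def2-TZVP//B3LYP-D3(BJ)/def2-SVP in the gas phase goes with the lower reaction energy between the separate, relaxed molecules of the two sides, in the other four with the higher: the two do not go one way together; in two further pairs the barrier differs though the reaction energy does not.

Now look at the new bond C4-O5 at the transition state. What distance do C4 and O5 keep in each member? The optimised structures show a C4-O5 distance of 1.89 Å at the transition state of the trifluoromethyl member, a C4-O5 distance of 1.92 Å at the transition state of the methyl member and a C4-O5 distance of 1.97 Å at the transition state of the hydrogen member. Then come a C4-O5 distance of 1.84 Å at the transition state of the acetyl member, a C4-O5 distance of 1.78 Å at the transition state of the methylthio member and a C4-O5 distance of 1.81 Å at the transition state of the methoxy member. The two halogens give a C4-O5 distance of 1.95 Å at the transition state of the fluoro member and a C4-O5 distance of 1.90 Å at the transition state of the bromo member. Does the C4-O5 distance go along with the barrier here?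

Among the eight members, in six of the eleven pairs that differ in both, the lower barrier in electronic energy above the separated molecules at ωB97M-V/def2-TZVP//B3LYP-D3(BJ)/def2-SVP in the gas phase goes with the shorter C4-O5 distance at the transition state, in the other five with the longer: the two do not go one way together; in two further pairs the barrier differs though that distance does not.

Now the bond orders. Bond orders are Wiberg bond orders in the IAO basis, at B3LYP-D3(BJ)/def2-SVP. How far has C1-C3, the bond from the diene to the aldehyde carbon, come at the transition state? Here C1-C3 has covered 42% of the way to its product bond order at the transition state of the trifluoromethyl member, and C1-C3 has covered 44% of the way to its product bond order at the transition state of the methyl member. In the next pair, C1-C3 has covered 44% of the way to its product bond order at the transition state of the hydrogen member, and C1-C3 has covered 38% of the way to its product bond order at the transition state of the acetyl member. Then C1-C3 has covered 33% of the way to its product bond order at the transition state of the methylthio member, and C1-C3 has covered 37% of the way to its product bond order at the transition state of the methoxy member. For the halogens, C1-C3 has covered 43% of the way to its product bond order at the transition state of the fluoro member, and C1-C3 has covered 41% of the way to its product bond order at the transition state of the bromo member. Does that share of the bond-order change at C1-C3 go along with the barrier here?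

Among the eight members, in four of the seven pairs that differ in both, the lower barrier in electronic energy above the separated molecules at ωB97M-V/def2-TZVP//B3LYP-D3(BJ)/def2-SVP in the gas phase goes with the smaller share of its change in bond order that C1-C3 has made at the transition state, in the other three with the larger: the two do not go one way together; in six further pairs the barrier differs though that share does not.

Now the transition state as a whole. The transition state is central in all eight members. You can also read the two new bonds of one member side by side. C1-C3 and C4-O5 are about equally far along at the transition state of the hydrogen member, and at the transition state of the fluoro member, C4-O5 and C1-C3 are about equally far along. Likewise, C4-O5 and C1-C3 are about equally far along at the transition state of the methyl member, and C4-O5 and C1-C3 are about equally far along at the transition state of the trifluoromethyl member. Now look at the methylthio group on C1. At the transition state of the methylthio member, C4-O5 is further along than C1-C3, and C4-O5 has covered 56% of the way to its product bond order at the transition state of the methylthio member.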